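Note to self, groups on the reacting atoms first, read off `O=[C:4]=[CH:5]Br.COC(OC)[CH:2]=[O:8]>>COC(OC)[C@H:2]1[C@H:5](Br)[C:4](=O)[O:8]1`: C5 carries one bromine and one hydrogen and is double-bonded to C4, the central ketene carbon, which also holds a doubly bonded oxygen. C2 is an aldehyde carbon with one hydrogen, double-bonded to O8, and its other neighbour is a carbon bearing two methoxy groups and a hydrogen. As drawn, from left to right, this step is a [2+2] cycloaddition of a ketene with a carbonyl compound to a beta-lactone. Left side: bromoketene `O=[C:4]=[CH:5]Br` and dimethoxyacetaldehyde `COC([CH:2]=[O:8])OC`. Right side: one molecule, `COC(OC)[C@@H:2]1[O:8][C:4](=O)[C@H:5]1Br`, a lactone with a four-membered ring. New on the product side: C5-C2 forms, linking the bromine-bearing carbon to the former aldehyde carbon, and C4-O8 forms, linking the central ketene carbon to the former aldehyde oxygen. Nothing is lost outright. C5-C4 drops to a single bond, and C2-O8 drops to a single bond. In the ring, O8 is the ester oxygen and C4 is the lactone carbonyl carbon. C5 now has bromine, hydrogen, C2 and C4 on it; C2 has hydrogen, O8, C5 and the dimethoxy-bearing carbon. Both are stereocentres, each drawn with a defined configuration. One set of geometries, optimised at B3LYP-D3(BJ)/def2-SVP, serves both levels; by reaction energy is meant the difference between the separate, relaxed molecules of the two sides; all energies are electronic energies in the gas phase. At M06-2X/def2-TZVP this step's reaction energy is -40.2 kcal/mol; at ωB97M-V/def2-TZVP it is -41.3 kcal/mol: a shift of -1.1 kcal/mol. For this class (383 counted steps), the median shift is -1.7 kcal/mol, with eight of ten between -2.2 kcal/mol and -1.2 kcal/mol; this step, one of those counted, lies over that span. As to a further step of the class, take 1.7 kcal/mol off its reaction energy at M06-2X/def2-TZVP to estimate the one at ωB97M-V/def2-TZVP; the margin is 0.5 kcal/mol, that span's farthest reach from its median; what the margin covers is the shift's spread among the counted steps, not the error of either level. On this step: -40.2 kcal/mol less 1.7 kcal/mol gives -41.9 kcal/mol, against -41.3 kcal/mol at ωB97M-V/def2-TZVP, 0.6 kcal/mol away, outside the margin.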